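Start with what sits on the reacting atoms in `O=C(c1ccco1)[CH:3]=[CH2:5].C[C:4](=[O:2])[O:8][OH:9]>>O=C(c1ccco1)[C@H:3]1[CH2:5][O:9]1.C[C:4]([OH:2])=[O:8]`. As drawn, from left to right, this step is an epoxidation of an alkene by a peracid (the Prilezhaev reaction).

The alkene is `O=C(c1ccco1)[CH:3]=[CH2:5]`, a vinyl ketone. Its double bond joins C3 and C5. C5 is a bare methylene end that carries two hydrogens and nothing else. C3 carries one hydrogen and the ketone carbonyl group. The carbonyl carbon is bonded in turn to a furan ring, a five-membered ring with one oxygen, through the ring carbon next to that oxygen. The ketone group and the furan ring stand beside the reacting atoms, and none of their own bonds appears among those that change.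

The oxidant is `C[C:4](=[O:2])[O:8][OH:9]`, peracetic acid. A methyl group sits on C4, and C4 has a double bond to O2 and a single bond to O8. O8 is bonded to O9, and O9 carries H9. The chain of C4, O8, O9 and H9, closed by O2, holds every reacting atom of this molecule.

Three bonds form and two break. On the peracid, O9-O8 breaks and O9-H9 breaks. O9 becomes the oxygen of the new ring: C5-O9 forms and C3-O9 forms, while C5-C3 drops to a single bond. H9 ends up on the carbonyl oxygen of the peracid, where H9-O2 forms. C4-O2 drops to a single bond, and O8-C4 rises to a double bond.

What is new in `O=C(c1ccco1)[C@H:3]1[CH2:5][O:9]1` is a three-membered ring of C3, C5 and O9, with the ketone group on C3. The other product, `C[C:4](=[O:8])[OH:2]`, is acetic acid, in which O2 now bears the former H9 and O8 is the carbonyl oxygen.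

Counted from the separated molecules; in this class two molecules meet at the saddle point; all at B3LYP-D3(BJ)/def2-SVP, geometries and harmonic frequencies too, as ideal gases at 298.15 K and 1 atm each. From electronic to Gibbs free energy a barrier adds three changes: zero-point energy, thermal enthalpy, and entropy times minus the temperature. The barrier goes from 15.3 kcal/mol in electronic energy to 25.5 kcal/mol in free energy: by +10.2 kcal/mol. The entropy term alone comes to +10.5 kcal/mol: at the saddle point two molecules move as one unit, and free motion has turned into vibration. 177 reactions of the class are counted: their median correction is +10.8 kcal/mol, and four of five run from +10.2 kcal/mol to +11.8 kcal/mol; here it lies at the lower end of that range. What to try on a further reaction of the class: add 10.8 kcal/mol, allow a margin of 1.0 kcal/mol; at least four cases in five stayed inside that. 15.3 kcal/mol plus 10.8 kcal/mol makes 26.1 kcal/mol; computed: 25.5 kcal/mol; the gap, 0.6 kcal/mol, lies inside the margin.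

How often such an estimate holds was counted on some computed cases of the class; for further cases it may hold less often.

B3LYP-D3(BJ)/def2-SVP puts this step's electronic barrier too low. On the same geometries ωB97M-V/def2-TZVP gives this step an electronic barrier of 28.1 kcal/mol, though it may overshoot there.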